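`Cl[C:7]#[N+:1][N-:5]c1ccccc1.c1coc([C:6]#[CH:2])c1`

The end carbon C7 of `Cl[C:7]#[N+:1][N-:5]c1ccccc1` carries a chlorine, the end nitrogen N5 carries a phenyl ring, and N1 stands between them. In `c1coc([C:6]#[CH:2])c1` the alkyne carbon C6 carries a furan ring, attached through the ring carbon next to the ring oxygen, and the other alkyne carbon, C2, carries a hydrogen. The step as drawn is `Cl[C:7]#[N+:1][N-:5]c1ccccc1.c1coc([C:6]#[CH:2])c1>>Cl[c:7]1[n:1][n:5](-c2ccccc2)[c:6](-c2ccco2)[cH:2]1`. The step drawn here, read from left to right, is a 1,3-dipolar cycloaddition of a nitrile imine to an alkyne.

In the nitrile imine, N1 has a formal plus charge and N5 a formal minus charge, with a triple bond drawn for C7-N1 and a single bond for N1-N5. The alkyne partner has its triple bond at C2-C6. The product, `Cl[c:7]1[cH:2][c:6](-c2ccco2)[n:5](-c2ccccc2)[n:1]1`, is a neutral pyrazole with no formal charges, and its ring holds C7, N1, N5, C6 and C2. Two new bonds appear on the product side. C7-C2 forms between the carbon with the chlorine and the alkyne carbon with the hydrogen. N5-C6 forms between the nitrogen with the phenyl ring and the alkyne carbon with the furan ring. As drawn, no bond breaks and no atom leaves either molecule. On the finished ring, the phenyl and furan groups stand on neighbouring atoms, N5 and C6, while C2 with its hydrogen stands between the furan-bearing C6 and the chlorine-bearing C7.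

The geometries come from B3LYP-D3(BJ)/def2-SVP and stay the same at both levels; a reaction energy is the difference between the separate, relaxed molecules of the two sides; the comparison is of electronic energies in the gas phase. This step's reaction energy is -103.4 kcal/mol at B3LYP/def2-SVP and -112.2 kcal/mol at B3LYP-D3(BJ)/def2-SVP: a shift of -8.8 kcal/mol. Within the class, over 384 counted steps, the same change of level shifts the reaction energy by -7.7 kcal/mol in the median, by -9.7 kcal/mol to -5.3 kcal/mol in eight of ten; this step, one of those counted, lies inside that span. As to a further step of the class, take 7.7 kcal/mol off its reaction energy at B3LYP/def2-SVP to estimate the one at B3LYP-D3(BJ)/def2-SVP, with a margin of 2.4 kcal/mol (how far the span above reaches from its median); the margin tells how well the one level can stand in for the other in this class, not how accurate either is. This step by the rule: -103.4 kcal/mol less 7.7 kcal/mol comes to -111.1 kcal/mol; the value computed at B3LYP-D3(BJ)/def2-SVP is -112.2 kcal/mol; 1.1 kcal/mol apart, inside the margin.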